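Study notes for later, on this one step: `N#Cc1ccc([N:9]=[N+:1]=[N-:8])cc1.COC(=O)C[C:7]#[CH:6]>>COC(=O)C[c:7]1[n:9](-c2ccc(C#N)cc2)[n:1][n:8][cH:6]1`.

The forecaster reasoned that the cyano group on the aryl ring would pull electron density out of the azide. It judged that the ester group behind the methylene would leave the alkyne neither strongly activated nor strongly nucleophilic.

The step drawn here, read from left to right, is a 1,3-dipolar cycloaddition of an azide to an alkyne. Partner A is `N#Cc1ccc([N:9]=[N+:1]=[N-:8])cc1`, which bears N1, N8 and N9, and partner B is `[CH:6]#[C:7]CC(=O)OC`, which bears C6 and C7. Reading the drawing, N9 carries the aryl ring, N8 is the terminal nitrogen and N1 is the central one with the formal positive charge. On the other partner, C7 carries the methylene of the ester side chain and C6 is the terminal carbon with its hydrogen. Two bonds form: N9-C7 and N8-C6. The product has a five-membered ring with three nitrogens in a row. In partner B, C7-C6 is drawn as a triple bond, and in the product it is a bond of the ring.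

The forecaster expected the pairing of N9 with C7 to cost something since the aryl ring and the ester-bearing methylene would approach on the same side. That cost should add to the barrier. It reasoned that the climb would start from a weakly bound complex of the two partners. It expected that start to add further to the barrier. The forecaster mistook N8 for the more nucleophilic end of the dipole, which in an azide is the substituted nitrogen, here N9. It expected N8-C6 to be the shorter of the two forming bonds at the transition state. It expected N9-C7, between the two substituted ends, to be the longer one. It pictured both distances still above their final lengths. It concluded that the transition state would be central.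

Now the calculation, beginning with the path: the path has a single stage. The saddle point on it has a single imaginary frequency of 427i cm-1. Of the stretching of the two forming bonds in the imaginary mode, N9-C7 makes up 34%. The optimised structure has N9-C7 at 2.27 Å at the transition state. The forecast of 2.30 Å for N9-C7 came out 0.03 Å too long, which counts as a hit. The same structure has N8-C6 at 2.07 Å. The forecast of 2.15 Å for N8-C6 came out 0.08 Å too long, which counts as a hit. For comparison, the ring in the product has N9-C7 at 1.37 Å at the product end of the path and N8-C6 at 1.36 Å.

Next, the bonding at the saddle point. The charges are IAO charges and the bond orders are of Wiberg's kind, in the IAO basis, at B3LYP-D3(BJ)/def2-SVP. The new bonds stand at an N9-C7 bond order of 0.24 at the transition state and an N8-C6 bond order of 0.35. The bonds inside the partners stand at an N1-N8 bond order of 2.11 and a C7-C6 bond order of 2.52. N9-C7 has made 20% of its change in bond order, and N8-C6 has made 26% of its change in bond order. On average the two forming bonds stand at 23% of their change in bond order. As for the position of the saddle point on the path, the blind forecast that the transition state would be central does not hold: the saddle point is early.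

Energies come in here: unless the sentence names something else, read every energy as electronic energy at ωB97M-V/def2-TZVP on geometries from B3LYP-D3(BJ)/def2-SVP in the gas phase and every barrier as measured from the complex of the two partners. Start with what it costs to bend the partners: the electronic distortion energy of partner B at B3LYP-D3(BJ)/def2-SVP in the gas phase, 8.5 kcal/mol, is smaller than that of partner A, 20.6 kcal/mol. Once bent, the two meet with an electronic interaction energy of -19.1 kcal/mol between the two distorted partners at the transition state at B3LYP-D3(BJ)/def2-SVP in the gas phase. On the frontier orbitals, partner A has the HOMO of partner A at -6.9 eV at B3LYP-D3(BJ)/def2-SVP and the LUMO of partner A at -2.1 eV at B3LYP-D3(BJ)/def2-SVP. Partner B has the HOMO of partner B at -7.5 eV at B3LYP-D3(BJ)/def2-SVP and the LUMO of partner B at 0.1 eV at B3LYP-D3(BJ)/def2-SVP. The gap from the HOMO of partner A to the LUMO of partner B at B3LYP-D3(BJ)/def2-SVP, 7.0 eV, is larger than the gap from the HOMO of partner B to the LUMO of partner A at B3LYP-D3(BJ)/def2-SVP, 5.4 eV. Overall the step carries a reaction energy of -63.7 kcal/mol at ωB97M-V/def2-TZVP//B3LYP-D3(BJ)/def2-SVP in the gas phase, in electronic energy, between the minima at the two ends of the path.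

Last, the climb itself: keeping the structures of the saddle point and of the minima on both sides as B3LYP-D3(BJ)/def2-SVP gave them, the barrier in electronic energy above the complex of the two partners in the gas phase is 20.1 kcal/mol at B3LYP-D3(BJ)/def2-SVP, 19.7 kcal/mol at B3LYP/6-31G(d), 21.3 kcal/mol at PBE0-D3(BJ)/def2-TZVP, 26.4 kcal/mol at ωB97X-D/def2-TZVP and 25.2 kcal/mol at ωB97M-V/def2-TZVP. The blind forecast of 28.0 kcal/mol for the barrier in electronic energy above the complex of the two partners at ωB97M-V/def2-TZVP//B3LYP-D3(BJ)/def2-SVP in the gas phase came out 2.8 kcal/mol too high.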